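The forecaster saw only the drawn structures, the list of bonds that change, the method and the question asked; no energy, no length and no bond order of the calculation lay before it. The reactant is `CO[C:4]([O:7][C@@H:1](C(C)=O)[CH:5]=[CH2:8])=[CH2:2]` and the product is `CO[C:4](=[O:7])[CH2:2][CH2:8]/[CH:5]=[CH:1]\C(C)=O`. In the reactant, O7 links C4 to C1. C4 carries a methoxy group and is doubly bonded to the methylene carbon C2. C1 carries an acetyl group and the vinyl unit made of C5 and the terminal methylene C8. Reading the two drawings against each other gives the changes. C2-C8 forms as a new carbon-carbon bond, and O7-C1 breaks. C4-O7 rises to a double bond, which is the ester carbonyl of the product. C1-C5 rises to a double bond next to the acetyl group. C2-C4 drops to a single bond, and C5-C8 drops to a single bond. The six reacting atoms close a ring of six at the transition state, and the path in question passes through a chair with the acetyl carbonyl group s-cis to the forming C1-C5 double bond.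

From these structures the forecaster reasoned that the two substituents should make the rearrangement easier than in the unsubstituted parent ether. The methoxy group on C4 was thought to stabilise positive character on the oxygen-bearing fragment as the carbon-oxygen bond stretches. The acetyl group on C1 was expected to take up the electron density gathering at that carbon, and the forecaster argued that conjugation of the new double bond with the ketone would pull the saddle point toward further bond breaking. The forecaster concluded that the barrier should lie a good deal below that of the parent. For the geometry it pictured a stretched carbon-oxygen bond and expected a long, weak contact between the two methylene ends. The forecaster judged that an advanced breaking bond and a lagging forming bond would average out to a saddle point midway along the path, so its guess for the position was central.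

The geometry of the optimised saddle point comes before any energy. The bond to be made between the two methylene carbons is found as C2-C8 measuring 2.62 Å at the transition state, against C2-C8 measuring 1.55 Å at the product end of the path. On this distance, the blind forecast of 2.38 Å for C2-C8 at the transition state came out 0.24 Å too short. The bond to be given up starts as O7-C1 measuring 1.44 Å at the reactant end of the path, and the saddle point has O7-C1 measuring 1.81 Å at the transition state. The forecast of 2.05 Å for O7-C1 came out 0.24 Å too long.

The height of the saddle point is the next question, and it needs a convention: barriers are counted from the reactant at its lowest located minimum; unless something else is named they are given in electronic energy, in the gas phase, at ωB97M-V/def2-TZVP//B3LYP-D3(BJ)/def2-SVP. For the chair path the calculation gives a barrier in electronic energy above the reactant at its lowest located minimum at ωB97M-V/def2-TZVP//B3LYP-D3(BJ)/def2-SVP in the gas phase that comes to 26.9 kcal/mol. Regarding this energy, the blind forecast of 22.0 kcal/mol for the barrier in electronic energy above the reactant at its lowest located minimum at ωB97M-V/def2-TZVP//B3LYP-D3(BJ)/def2-SVP in the gas phase came out 4.9 kcal/mol too low. The other side of the profile is described by a reaction energy in electronic energy between the separate, relaxed molecules of the two sides at ωB97M-V/def2-TZVP//B3LYP-D3(BJ)/def2-SVP in the gas phase that comes to -36.7 kcal/mol.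

What remains is how far each bond has changed when the top is reached. Here charges are IAO charges and bond orders are Wiberg bond orders in the IAO basis, at B3LYP-D3(BJ)/def2-SVP. The two bonds that are made and given up show a bond order of 0.19 for C2-C8 at the transition state and a bond order of 0.51 for O7-C1. The four bonds that only change their order can be read in pairs around the ring: the saddle point has a bond order of 1.26 for C4-O7 and a bond order of 1.24 for C1-C5, and beside them a bond order of 1.53 for C2-C4 and a bond order of 1.68 for C5-C8. Set against the product values, C2-C8 has covered 19% of the way to its product bond order, whereas O7-C1 has covered 44% of the way to its product bond order. At the transition state, C2-C8 is less advanced than O7-C1, and along the path the bonds change in one stage. The charges on the two ends of the breaking bond can be followed from the reactant. O7 goes from a charge of -0.36 e on O7 at the reactant end of the path to a charge of -0.43 e on O7 at the transition state. C1 goes from a charge of 0.04 e on C1 at the reactant end of the path to a charge of -0.02 e on C1 at the transition state. For the two bonds as a pair, on average the two forming and breaking bonds stand at 32% of their change in bond order. As to where the saddle point lies on the path, the blind forecast that the transition state would be central does not hold: this is an early transition state.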